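For the step `Clc1ccccc1[N:5]=[N+:3]=[N-:6].CO/[CH:4]=[CH:9]/C#N>>CO[C@@H:4]1[N:5](c2ccccc2Cl)[N:3]=[N:6][C@H:9]1C#N`, which bonds change, how far have they come at the transition state, and how high is the barrier?

C4 carries the methoxy group and C9 carries the cyano group, and these two carbons are joined by a double bond. N5 carries the benzene ring, whose chlorine stands on the ring carbon next to the one bonded to N5. N3 is the central nitrogen of the chain and N6 is its free end.

As drawn, from left to right, this step is a 1,3-dipolar cycloaddition of an azide to an alkene.

Partner A is `[N-:6]=[N+:3]=[N:5]c1ccccc1Cl`, which bears N3, N5 and N6, and partner B is `CO/[CH:4]=[CH:9]/C#N`, which bears C4 and C9.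

Two bonds form, N5-C4 and N6-C9. C4-C9 drops to a single bond. N5-N3 drops to a single bond. The drawn product holds a ring of five atoms.

The forecaster mistakenly reasoned that the methoxy group would make C4 electron-rich and that the cyano group would make C9 electron-poor, when in fact these groups make C9 the electron-rich carbon and C4 the electron-poor one. It reasoned that N5 would be the nucleophilic end of the azide and that N6 would be the electrophilic end. The forecaster concluded that N6-C9 should lead at the transition state. On that mistaken view of the alkene, the forecaster expected N5-C4 to lag because it supposed that C4 would be reluctant to accept bonding from an electron-rich nitrogen. It expected N6-C9 to be clearly shorter and more formed than N5-C4, and it expected N5-C4 to stay well stretched. The forecaster judged that the polarized alkene and this uneven path should keep the barrier down for a thermal azide addition.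

The optimised saddle point has N5-C4 at 2.05 Å and N6-C9 at 2.10 Å at the transition state. For N5-C4, the forecast of 2.35 Å for N5-C4 turned out 0.30 Å too long. The forecast of 2.05 Å for N6-C9 turned out 0.05 Å too short, which counts as a hit.

How far has each bond come? Bond orders are Wiberg bond orders in the IAO basis and charges are IAO charges, at B3LYP-D3(BJ)/def2-SVP. The two forming bonds show a bond order of 0.37 for N5-C4 at the transition state and a bond order of 0.40 for N6-C9. N5-C4 stands at 38% of its change in bond order, and N6-C9 stands at 42% of its change in bond order. The blind forecast that N6-C9 would be further along than N5-C4 at the transition state stays open: the calculation does not settle it. Among the bonds of the two partners, the calculation has a bond order of 1.36 for N5-N3 at the transition state, a bond order of 1.32 for C4-C9 and a bond order of 2.06 for N6-N3.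

Where between reactant and product does this structure lie? The saddle point is central, and the path runs in one stage.

How high is the climb? What follows is electronic energy at ωB97M-V/def2-TZVP on geometries from B3LYP-D3(BJ)/def2-SVP in the gas phase, with each barrier counted from the complex of the two partners, wherever nothing else is named. The calculation arrives at a barrier that comes to 28.3 kcal/mol above the complex of the two partners, in electronic energy at ωB97M-V/def2-TZVP//B3LYP-D3(BJ)/def2-SVP in the gas phase. The blind forecast of 19.0 kcal/mol for the barrier in electronic energy above the complex of the two partners at ωB97M-V/def2-TZVP//B3LYP-D3(BJ)/def2-SVP in the gas phase turned out 9.3 kcal/mol too low.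

What does it cost to bend each partner into shape? The electronic distortion energy of partner B at B3LYP-D3(BJ)/def2-SVP in the gas phase, 11.3 kcal/mol, is smaller than that of partner A, 24.0 kcal/mol. Between the two bent partners stands an electronic interaction energy of -20.3 kcal/mol between the two distorted partners at the transition state at B3LYP-D3(BJ)/def2-SVP in the gas phase.

Where does the step end? The path closes with a -14.3 kcal/mol reaction energy between the minima at the two ends of the path, in electronic energy at ωB97M-V/def2-TZVP//B3LYP-D3(BJ)/def2-SVP in the gas phase.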